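An acetyl group on the triple bond and a trifluoromethyl group on the ring are the substituents that the drawn structures place on or beside the reacting atoms: `O=c1o[cH:8][cH:3][c:9](C(F)(F)F)[cH:7]1.CC(=O)[C:4]#[CH:6]>>CC(=O)[C:4]1=[CH:6][C@@H:7]2C(=O)O[C@H:8]1[CH:3]=[C:9]2C(F)(F)F`. The step drawn here, read from left to right, is a Diels-Alder reaction of a 2-pyrone with an alkyne.

The pyrone `O=c1[cH:7][c:9](C(F)(F)F)[cH:3][cH:8]o1` is a six-membered ring of five carbons and one oxygen. Its carbonyl carbon stands between the ring oxygen and C7, which bears one hydrogen. C8, also bearing one hydrogen, is bonded to the ring oxygen. C3 bears a hydrogen and links C8 to C9, and C9 bears the trifluoromethyl group and links C3 to C7. The four carbons C7, C9, C3 and C8 are the stretch of the ring that reacts. The alkyne `[CH:6]#[C:4]C(C)=O` is a methyl ketone: C4 bears the acetyl group, and C6 is the terminal carbon with its one hydrogen.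

Two bonds form, C7-C6 and C8-C4. The terminal alkyne carbon thus joins the ring carbon next to the carbonyl carbon, and the acetyl-bearing carbon joins the ring carbon next to the ring oxygen. Within the pyrone, C9-C3 rises to a double bond, C7-C9 drops to a single bond, and C3-C8 drops to a single bond. C6-C4, a triple bond in the alkyne, drops to a double bond.

The product `CC(=O)[C:4]1=[CH:6][C@@H:7]2C(=O)O[C@H:8]1[CH:3]=[C:9]2C(F)(F)F` is a bicyclic lactone. Its new carbocycle of six atoms carries two double bonds, and the lactone unit bridges it from C7 to C8, each of which now has four single bonds.

Gas phase, electronic energies, barriers from the separated molecules; the geometries come from B3LYP-D3(BJ)/def2-SVP. From B3LYP-D3(BJ)/def2-SVP to ωB97M-V/def2-TZVP this step's barrier goes from 13.8 kcal/mol to 18.5 kcal/mol: by +4.7 kcal/mol. The class's own record, 77 steps computed alike: a median move of +4.7 kcal/mol, eight of ten from +4.0 kcal/mol to +8.1 kcal/mol: this step lies inside that span. In eight of ten or more of these steps the class's median, added to the barrier at B3LYP-D3(BJ)/def2-SVP, gave the barrier at ωB97M-V/def2-TZVP to within 3.4 kcal/mol: on a next step of the class computed alike allow for that much. For this step too the sum came within the allowance: 18.5 kcal/mol, 0.0 kcal/mol from its barrier at ωB97M-V/def2-TZVP; without the median added the miss is 4.7 kcal/mol; this step is one of the 77 steps counted.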